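`Br[C:8]([CH:9]=[CH2:7])=[CH2:6].O=C1C=CC(=O)[CH:3]=[C:4]1F`

Student: If a paper quotes a barrier for this cycloaddition, how far does that number depend on the level at which it was obtained?

Tutor: Let us read the step off its structures. Two new bonds are needed: C7-C4 forms and C6-C3 forms. The diene is `C=CC(=C)Br`, with labels `Br[C:8]([CH:9]=[CH2:7])=[CH2:6]`. Its two methylene ends are C7 and C6, and the bromine stands on C8. The partner is the quinone `O=C1C=CC(=O)C(F)=C1`, with labels `O=C1C=CC(=O)[CH:3]=[C:4]1F`. Its reacting double bond joins C3, which carries a hydrogen, and C4, which carries the fluorine. Inside the diene, C7-C9 drops to a single bond and C8-C6 drops to a single bond, while C9-C8 rises to a double bond. In the quinone, C4-C3 drops to a single bond. The product is `O=C1C=CC(=O)[C@]2(F)CC=C(Br)C[C@H]12`, and the whole change is `Br[C:8]([CH:9]=[CH2:7])=[CH2:6].O=C1C=CC(=O)[CH:3]=[C:4]1F>>O=C1C=CC(=O)[C@H:3]2[CH2:6][C:8](Br)=[CH:9][CH2:7][C@@:4]12F`. At the saddle point the reacting atoms form a ring of six atoms, and its shape is endo.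

Now the convention for the energies: the level is B3LYP-D3(BJ)/def2-SVP in the gas phase and the energies are given in electronic energy, unless something else is named; a barrier is counted from the separated molecules. That is also the level at which the saddle point and the minima on both sides were optimised. Every other level is a single point on those same geometries.

Three questions are open. How high is the barrier at the geometry's own level? What do the other two levels make of it? By how much does each of them differ from the geometry's own level?

For the barriers, the calculation finds that on the geometries optimised at B3LYP-D3(BJ)/def2-SVP, the saddle point's and those of the minima on both sides, the barrier in electronic energy above the separated molecules in the gas phase comes to 8.5 kcal/mol at B3LYP-D3(BJ)/def2-SVP, 10.2 kcal/mol at PBE0-D3(BJ)/def2-TZVP and 17.3 kcal/mol at ωB97X-D/def2-TZVP.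

The reaction energies come next, in the same order of levels. The geometry's own level has a reaction energy in electronic energy between the separate, relaxed molecules of the two sides at B3LYP-D3(BJ)/def2-SVP in the gas phase that comes to -44.8 kcal/mol. The second level yields a reaction energy in electronic energy between the separate, relaxed molecules of the two sides at PBE0-D3(BJ)/def2-TZVP//B3LYP-D3(BJ)/def2-SVP in the gas phase that comes to -47.5 kcal/mol. The third level returns a reaction energy in electronic energy between the separate, relaxed molecules of the two sides at ωB97X-D/def2-TZVP//B3LYP-D3(BJ)/def2-SVP in the gas phase that comes to -44.9 kcal/mol.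

What remains is the shift of the barrier, level by level. Set against B3LYP-D3(BJ)/def2-SVP, PBE0-D3(BJ)/def2-TZVP//B3LYP-D3(BJ)/def2-SVP raises the barrier, counted from the separated molecules, by 1.6 kcal/mol, both in electronic energy in the gas phase. Set against B3LYP-D3(BJ)/def2-SVP, ωB97X-D/def2-TZVP//B3LYP-D3(BJ)/def2-SVP raises the barrier, counted from the separated molecules, by 8.7 kcal/mol, both in electronic energy in the gas phase.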